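Look at the atoms that react in `Fc1cc(F)cc(/[N:5]=[CH:4]/[C:6]2=[C:3]([CH3:7])CCC2)c1>>Fc1cc(F)cc([NH:5]/[CH:4]=[C:6]2/CCC[C:3]2=[CH2:7])c1`. Nitrogen N5 carries a difluorophenyl ring and a double bond to C4, and C4 bears one hydrogen and is joined to C6. C6 and C3 are neighbouring ring atoms, linked by a double bond, and C3 carries the methyl carbon C7, which holds H7. The all-carbon ring has five members.

Comparing the two sides, H7-N5 forms and H7-C7 breaks. C7-C3 rises to a double bond, and C6-C4 rises to a double bond. C3-C6 drops to a single bond, and C4-N5 drops to a single bond. The step drawn here, read from left to right, is a [1,5] sigmatropic shift of hydrogen from a methyl group, cis to the imine carbon and facing the lone pair of nitrogen, to the nitrogen of a 1-azadiene, giving a dienamine.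

The saddle point of this step and the minima on both sides were optimised at B3LYP-D3(BJ)/def2-SVP, in gas phase. Every other level named below is a single point on those geometries. Two questions are open. How high is the barrier to this step? And how far does its number differ from level to level?

Take the differences first. Unless something else is named, barriers are counted from the reactant at its lowest located minimum and given in electronic energy, in the gas phase, at B3LYP-D3(BJ)/def2-SVP. Going from B3LYP-D3(BJ)/def2-SVP to B3LYP/6-31G(d)//B3LYP-D3(BJ)/def2-SVP, in electronic energy in the gas phase, raises the barrier, counted from the reactant at its lowest located minimum, by 5.2 kcal/mol. One functional comes next, on two basis sets. Going from B3LYP-D3(BJ)/def2-SVP to M06-2X/6-31G(d)//B3LYP-D3(BJ)/def2-SVP, in electronic energy in the gas phase, raises the barrier, counted from the reactant at its lowest located minimum, by 5.5 kcal/mol, and going from B3LYP-D3(BJ)/def2-SVP to M06-2X/def2-TZVP//B3LYP-D3(BJ)/def2-SVP, in electronic energy in the gas phase, raises the barrier, counted from the reactant at its lowest located minimum, by 4.1 kcal/mol. Two further functionals remain, each on the basis set of the geometry's own level. Going from B3LYP-D3(BJ)/def2-SVP to PBE0-D3(BJ)/def2-SVP//B3LYP-D3(BJ)/def2-SVP, in electronic energy in the gas phase, lowers the barrier, counted from the reactant at its lowest located minimum, by 1.8 kcal/mol, and going from B3LYP-D3(BJ)/def2-SVP to ωB97X-D/def2-SVP//B3LYP-D3(BJ)/def2-SVP, in electronic energy in the gas phase, raises the barrier, counted from the reactant at its lowest located minimum, by 1.3 kcal/mol.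

How high, then, is the barrier itself? On the geometries optimised at B3LYP-D3(BJ)/def2-SVP, the saddle point's and those of the minima on both sides, the barrier in electronic energy above the reactant at its lowest located minimum in the gas phase comes to 28.7 kcal/mol at B3LYP-D3(BJ)/def2-SVP, 33.9 kcal/mol at B3LYP/6-31G(d), 34.2 kcal/mol at M06-2X/6-31G(d), 32.8 kcal/mol at M06-2X/def2-TZVP, 26.9 kcal/mol at PBE0-D3(BJ)/def2-SVP and 30.0 kcal/mol at ωB97X-D/def2-SVP.

That leaves the two ends of the path, reactant and product. The calculation arrives at a 4.5 kcal/mol reaction energy in electronic energy between the reactant and the product, each at its lowest located minimum at B3LYP-D3(BJ)/def2-SVP in the gas phase and a 10.2 kcal/mol reaction energy in electronic energy between the reactant and the product, each at its lowest located minimum at B3LYP/6-31G(d)//B3LYP-D3(BJ)/def2-SVP in the gas phase. Next stand an 8.6 kcal/mol reaction energy in electronic energy between the reactant and the product, each at its lowest located minimum at M06-2X/6-31G(d)//B3LYP-D3(BJ)/def2-SVP in the gas phase and a 5.3 kcal/mol reaction energy in electronic energy between the reactant and the product, each at its lowest located minimum at M06-2X/def2-TZVP//B3LYP-D3(BJ)/def2-SVP in the gas phase. The list closes with a 4.3 kcal/mol reaction energy in electronic energy between the reactant and the product, each at its lowest located minimum at PBE0-D3(BJ)/def2-SVP//B3LYP-D3(BJ)/def2-SVP in the gas phase and a 4.6 kcal/mol reaction energy in electronic energy between the reactant and the product, each at its lowest located minimum at ωB97X-D/def2-SVP//B3LYP-D3(BJ)/def2-SVP in the gas phase.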